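`N#Cc1ccc(C[N+:9]([B-:1](F)(F)[CH2:3][CH:6]=[CH2:7])=[CH2:2])cc1`

Let us begin with what stays the same in both reactions. Each starts from a boron atom, B1, that carries two fluorines and a three-carbon chain, C3, C6 and C7, ending in a double bond. That boron is bound to a nitrogen, N9, and N9 is doubly bound to a methylene end, C2. Here is the 4-cyanophenyl member: `N#Cc1ccc(C[N+:9]([B-:1](F)(F)[CH2:3][CH:6]=[CH2:7])=[CH2:2])cc1>>N#Cc1ccc(C[N:9]([B:1](F)F)[CH2:2][CH2:7][CH:6]=[CH2:3])cc1`. As drawn, B1 carries the negative formal charge and N9 the positive one, and the product has neither. C7-C2 forms and C3-B1 breaks. C6-C3 rises to a double bond, while C7-C6 and N9-C2 each drop to a single bond. Going round, B1, C3, C6, C7, C2 and N9 make a ring of six atoms at the transition state, a chair in both members.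

Now the one change. The 2-furyl member is `F[B-:1](F)([CH2:3][CH:6]=[CH2:7])[N+:9](Cc1ccco1)=[CH2:2]>>F[B:1](F)[N:9](Cc1ccco1)[CH2:2][CH2:7][CH:6]=[CH2:3]`. In both, N9 also carries a methylene carbon, and that carbon bears either the 4-cyanophenyl group or the 2-furyl group. The group and its methylene carbon keep all their bonds, and the group sits one carbon away from N9, an atom of the ring. What does this swap do to the height of the step? Does it reach the bonds that change?

We need an energy scale: unless something else is named, an energy here is an electronic energy at ωB97M-V/def2-TZVP on geometries from B3LYP-D3(BJ)/def2-SVP in the gas phase and a barrier is counted from the reactant at its lowest located minimum. Across the pair, from the 2-furyl member to the 4-cyanophenyl member the barrier in electronic energy above the reactant at its lowest located minimum at ωB97M-V/def2-TZVP//B3LYP-D3(BJ)/def2-SVP in the gas phase goes down by 1.2 kcal/mol, from 8.6 kcal/mol to 7.4 kcal/mol.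

Next we look at the two transition states, and for the bonds, the bond orders are of Wiberg's kind, in the IAO basis, at B3LYP-D3(BJ)/def2-SVP. C2 is bound to N9. The bond to ask about next is C7-C2: how long is it in each member, and how far has it come? Then C3-B1, with B1 also bound to N9: what does it show? And how evenly do the two change? In the calculation, the transition state is early in both members. Side by side, the two members are about the same in the C7-C2 distance, the C3-B1 distance, the mean share of their change in bond order that the two forming and breaking bonds have made and the synchronicity, all at the transition state.

Where does the step end? The reaction energy in electronic energy between the reactant and the product, each at its lowest located minimum at ωB97M-V/def2-TZVP//B3LYP-D3(BJ)/def2-SVP in the gas phase for the 2-furyl member, -25.0 kcal/mol, is higher than that for the 4-cyanophenyl member, -26.7 kcal/mol.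

Last, we put the two barriers side by side again, and the barrier in electronic energy above the reactant at its lowest located minimum at B3LYP-D3(BJ)/def2-SVP in the gas phase for the 2-furyl member, 5.0 kcal/mol, and that for the 4-cyanophenyl member, 4.7 kcal/mol, are about the same.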